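`Fc1cccc([C:3]2=[CH:9][CH:5]=[CH:6][C@H:4]2[SiH3:8])c1`

C4 carries the silyl group, whose silicon is Si8, and one hydrogen, and it is the saturated carbon of the ring. Its two ring neighbours differ. C3 bears a phenyl ring with fluorine at the meta position and has no hydrogen, while C6 bears one hydrogen and no other group. Further round the ring, C9 and C5 each bear one hydrogen. The reactant, `Fc1cccc(C2=CC=C[C@H]2[SiH3])c1`, is a cyclopentadiene: a ring of five carbons with two double bonds and one saturated member, and with the silyl group and the fluorophenyl group on neighbouring ring carbons. The labelled reaction is `Fc1cccc([C:3]2=[CH:9][CH:5]=[CH:6][C@H:4]2[SiH3:8])c1>>Fc1cccc([C:3]2=[CH:4][C@H:6]([SiH3:8])[CH:5]=[CH:9]2)c1`. In it the silyl group passes from C4 to C6, the neighbour of C4 that bears no fluorophenyl group: Si8-C6 forms and Si8-C4 breaks in the same step. The double bonds of the ring change places as well: C4-C3 rises to a double bond, C5-C9 rises to a double bond, C6-C5 drops to a single bond and C9-C3 drops to a single bond. The product, `Fc1cccc([C:3]2=[CH:4][C@H:6]([SiH3:8])[CH:5]=[CH:9]2)c1`, is again a cyclopentadiene. C6 is now its saturated carbon and carries the silyl group and one hydrogen. C4 keeps its hydrogen and is now a doubly bonded ring carbon, and it lies between C3 and C6, so the silyl group and the fluorophenyl group stand one ring carbon apart. The fluorophenyl group stays on C3, with its fluorine at the meta position, and C9 and C5 keep one hydrogen each. 43 reactions that we have computed ourselves make up a card of this reaction's class: each, as drawn, a [1,5]-sigmatropic shift of a silyl group around a cyclopentadiene ring, each with a path that joins its two ends; all of them are computed here along the path that moves the silyl group from the saturated ring carbon to the neighbouring ring carbon on the side away from the ring's other group, and start from a 5-(dimethylsilyl)cyclopentadiene with a group at position 1, a 5-silylcyclopentadiene with a group at position 1 or a 5-(trimethylsilyl)cyclopentadiene with a group at position 1. A barrier counts from the minimum at the reactant end of the path; all energies are electronic, at ωB97M-V/def2-TZVP//B3LYP-D3(BJ)/def2-SVP in the gas phase. The card's median barrier is 12.8 kcal/mol, and eight of ten of its barriers lie between 12.3 kcal/mol and 14.3 kcal/mol. With each member left out in turn, the median of the others misses its barrier by 0.7 kcal/mol on the mean and comes within two kcal/mol for 91% of them. For this reaction the estimate, the median of the other members, is 12.8 kcal/mol. Computed for this reaction itself, the barrier is 12.5 kcal/mol. That lies inside the span of the card's middle eight tenths. At 0.3 kcal/mol too high, the estimate's miss is smaller than the card's mean error of 0.7 kcal/mol. At the saddle point, for Si8-C6 the card's middle eight tenths run from 2.14 Å to 2.20 Å, the card's estimate is 2.15 Å, the calculated length 2.14 Å; for Si8-C4 the card's middle eight tenths run from 2.14 Å to 2.19 Å, the card's estimate is 2.16 Å, the calculated length 2.16 Å. The saddle point is central, judged by how far the bond changes have come.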